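`C1CO[B:9]([CH2:7][C:4]#[CH:5])O1.FC(F)[CH:2]=[O:8]`

Notes for later, the boron step. B9 sits in a five-membered ring with two oxygens and a two-carbon bridge between them, and its one other substituent is C7, a methylene. C7 is joined to C4, and C4 is triple-bonded to C5, the terminal carbon with one hydrogen. In the other molecule C2 is a carbonyl carbon, double-bonded to O8, with one hydrogen and a difluoromethyl group on it.

The reaction as drawn: `C1CO[B:9]([CH2:7][C:4]#[CH:5])O1.FC(F)[CH:2]=[O:8]>>FC(F)[C@H:2]([CH:5]=[C:4]=[CH2:7])[O:8][B:9]1OCCO1`. As drawn, from left to right, this step is a propargylboration of an aldehyde, in which the far end of the triple bond takes the carbonyl carbon over a ring of six.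

Reading across the arrow, C5-C2 forms, B9-O8 forms and C7-B9 breaks. O8-C2 drops to a single bond, C5-C4 drops to a double bond, and C4-C7 rises to a double bond. Walking round the atoms involved gives B9, C7, C4, C5, C2, O8 and back to B9, a ring of six. The carbon that lands on C2 is C5, the far end of the chain, and C7 ends up as a terminal methylene. B9 keeps its two ring oxygens and gains O8, so in the product it carries three oxygens and no carbon. C2 ends up with a hydrogen, the difluoromethyl group, O8 and C5, four different substituents, drawn as one stereocentre.

What follows is electronic energy at B3LYP-D3(BJ)/def2-SVP in the gas phase, with each barrier counted from the complex of the two partners, wherever nothing else is named. By bond order is meant the Wiberg bond order in the IAO basis.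

Look at O8 and B9, then at C5 and C2, with C7-B9 alongside. At 3% of the stretch of the path in which the bonds change, the electronic energy at B3LYP-D3(BJ)/def2-SVP in the gas phase is 4.3 kcal/mol above the complex of the two partners, with C5-C2 at 2.83 Å (bond order 0.03), B9-O8 at 2.19 Å (0.16), C7-B9 at 1.60 Å (0.91).

Where on the path does the transition state lie? The transition state lies at 44% of the stretch of the path in which the bonds change. For that saddle point the calculation finds a barrier that comes to 10.5 kcal/mol above the complex of the two partners, in electronic energy at B3LYP-D3(BJ)/def2-SVP in the gas phase. Right beside it belongs a barrier that comes to 12.8 kcal/mol above the complex of the two partners, in electronic energy at ωB97M-V/def2-TZVP//B3LYP-D3(BJ)/def2-SVP in the gas phase.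

How far have the three bonds come there? The three forming and breaking bonds have made 33% of their change in bond order at the transition state, on average: by that measure (under 40% early, over 60% late) it is early; where it lies on the way, in per cent of the stretch, is another measure. Which of the two new bonds has come further there? At the transition state, B9-O8 is further along than C5-C2. And B9-O8 against C7-B9? B9-O8 is further along than C7-B9 at the transition state.

Now C7-B9, with C5-C2 and B9-O8 beside it. At 50% of the stretch of the path in which the bonds change, the electronic energy at B3LYP-D3(BJ)/def2-SVP in the gas phase is 10.1 kcal/mol above the complex of the two partners, with C5-C2 at 2.18 Å (bond order 0.32), B9-O8 at 1.56 Å (0.69), C7-B9 at 1.73 Å (0.67).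

From the point at 50% of that stretch the energy has 50.8 kcal/mol yet to fall to the minimum at the product end of the path. The whole step has a reaction energy that comes to -40.7 kcal/mol between the minima at the two ends of the path, in electronic energy at B3LYP-D3(BJ)/def2-SVP in the gas phase.

The path runs in one stage. Do B9-O8 and C7-B9 change together or one after the other? Along the path C7-B9 lags behind B9-O8. Where does each of the two reach its midpoint? B9-O8 is half changed at 40% of the stretch of the path in which the bonds change, and C7-B9 is half changed at 65% of that stretch.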